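I start with the ring as drawn: `C[C@H:2]1[C:9](=O)[NH:5][C@@H:3]1O`. It is a ring of four atoms, C2, C9, N5 and C3. C2 carries a methyl group. C9 carries the carbonyl oxygen. N5 carries a hydrogen. C3 carries a hydroxyl group and sits between N5 and C2.

A ring like this can be cut into two pieces of two ring atoms each, and there are two ways to do it. On path 1, C2-C9 breaks and C3-N5 breaks. C9 stays with N5 and C2 stays with C3. The fragments are `C/[CH:2]=[CH:3]/O` and `[NH:5]=[C:9]=O`. On path 2, C3-C2 breaks and N5-C9 breaks. Now C9 stays with C2 and C3 stays with N5. The fragments are `[H]/N=C/O` and `CC=C=O`. That is the fork. I commit to it and move on.

What would one say from the structures alone? The forecaster reasoned that the fragments being made should decide between the two cuts. It thought that the nitrogen-bearing cumulene of path 1 should be the more comfortable of the two cumulenes. The forecaster argued that the hydroxyl oxygen on C3 could assist the departure of nitrogen on path 1, and it thought that the same group would give no special help on path 2. The forecaster judged that the methyl group would help the ketene too slightly to matter. It also reasoned that path 1 would keep the amide link between carbon and nitrogen intact. The forecaster expected that path 1 would have the lower barrier by a clear margin.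

Before any energy I fix the convention: barriers are counted from the minimum at the reactant end of the path; unless something else is named they are given in electronic energy, in the gas phase, at ωB97M-V/def2-TZVP//B3LYP-D3(BJ)/def2-SVP. On the ranking, the blind forecast that path 1 would have the lower barrier holds: the barrier in electronic energy above the minimum at the reactant end of the path at ωB97M-V/def2-TZVP//B3LYP-D3(BJ)/def2-SVP in the gas phase on path 2, 58.5 kcal/mol, is higher than that on path 1, 44.3 kcal/mol. As for the size of the separation, the blind forecast of 8.0 kcal/mol for the gap by which path 1 would lie below the other, both barriers taken in electronic energy above the minimum at the reactant end of the path at ωB97M-V/def2-TZVP//B3LYP-D3(BJ)/def2-SVP in the gas phase, came out 6.2 kcal/mol too small.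

Now I put the two barriers side by side. In the calculation, the barrier in electronic energy above the minimum at the reactant end of the path at ωB97M-V/def2-TZVP//B3LYP-D3(BJ)/def2-SVP in the gas phase of path 2 lies 14.2 kcal/mol above that of path 1. By these barriers, path 1 is favoured over path 2, of the paths computed.

Next I look inside each saddle point. In both, the reacting atoms form a ring of four atoms. One note on terms: the charges are IAO charges and the bond orders are of Wiberg's kind, in the IAO basis, at B3LYP-D3(BJ)/def2-SVP. The optimised saddle point has 1.68 Å for C2-C9 and 2.39 Å for C3-N5 at the transition state of path 1. There, C3-N5 is further along than C2-C9 at the transition state of path 1, and the transition state of path 1 is central. I turn to the other cut. Its saddle point shows 2.59 Å for C3-C2 and 1.70 Å for N5-C9 at the transition state of path 2. Here too the two breaking bonds differ: at the transition state of path 2, C3-C2 is further along than N5-C9. On position, the transition state of path 2 is late.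

Where do the products end up? The computed end points say that the reaction energy in electronic energy between the minima at the two ends of the path at ωB97M-V/def2-TZVP//B3LYP-D3(BJ)/def2-SVP in the gas phase on path 1, 11.8 kcal/mol, is lower than that on path 2, 26.7 kcal/mol.

Then the charges on the ring atoms that both paths share. For the methyl-bearing carbon, the charge on C2 at the transition state of path 1, -0.20 e, is more positive than that at the transition state of path 2, -0.29 e. For the nitrogen, the charge on N5 at the transition state of path 1, -0.63 e, is more negative than that at the transition state of path 2, -0.47 e. Which charge on N5 goes with which barrier?

In this pair the lower barrier in electronic energy above the minimum at the reactant end of the path at ωB97M-V/def2-TZVP//B3LYP-D3(BJ)/def2-SVP in the gas phase goes with the more negative charge on N5 at the transition state.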